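The question is how high the barrier of this step is, and what the word barrier stands for when one saddle point carries several numbers.

In `[CH:6]#[N+:3][CH2-:2].Clc1ccc(C[C:1]#[CH:4])cc1>>Clc1ccc(C[C:1]2=[CH:4][CH2:2][N:3]=[CH:6]2)cc1`, N3 stands between two carbons and carries the positive charge: C6 bears one hydrogen and is triple-bonded to N3, while C2 is a methylene end with the negative charge. In the other partner, C4 is the terminal alkyne carbon and bears one hydrogen. C1 is the internal alkyne carbon and carries a methylene group, which leads to a benzene ring with chlorine para to that group.

Two bonds form in the drawn step. C6-C1 forms between the hydrogen-bearing carbon on nitrogen and the internal alkyne carbon, and C2-C4 forms between the methylene end and the terminal alkyne carbon. C1-C4 is drawn triple in the alkyne and double in the product, and N3-C6 likewise goes from triple to double. The product `Clc1ccc(CC2=CCN=C2)cc1` holds a five-membered ring. The chlorine-bearing benzene ring stands outside that ring, attached through its methylene group.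

As drawn, from left to right, this step is a 1,3-dipolar cycloaddition of a nitrile ylide to an alkyne.

Three things are open. How high is the saddle point between these two ends? What does that height become when the same structures are taken to other levels? And where does the step lead?

Here the level is ωB97M-V/def2-TZVP//B3LYP-D3(BJ)/def2-SVP in the gas phase, energies are told in electronic energy and a barrier is measured from the separated molecules, save where something else is named. For the height of the saddle point, the calculation finds a barrier that comes to 7.9 kcal/mol above the separated molecules, in electronic energy at ωB97M-V/def2-TZVP//B3LYP-D3(BJ)/def2-SVP in the gas phase.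

That is one number for this saddle point, and the structures can be kept while the level changes. Each number from here on carries its own kind of energy, zero, level and medium. Side by side, one set of structures, the saddle point and the minima on both sides as optimised at B3LYP-D3(BJ)/def2-SVP, gives a barrier in electronic energy above the separated molecules in the gas phase of 5.7 kcal/mol at B3LYP-D3(BJ)/def2-SVP, 10.2 kcal/mol at B3LYP/6-31G(d), 6.0 kcal/mol at M06-2X/6-31G(d), 8.3 kcal/mol at ωB97X-D/6-311+G(d,p) and 7.9 kcal/mol at ωB97M-V/def2-TZVP.

The shifts can now be taken one level at a time. Beginning with the smallest basis set named beside B3LYP, with B3LYP-D3(BJ)/def2-SVP as the reference, B3LYP/6-31G(d)//B3LYP-D3(BJ)/def2-SVP gives a barrier, counted from the separated molecules, that is 4.5 kcal/mol higher, in electronic energy in the gas phase (this shift includes the effect of dropping the dispersion correction). Next, with B3LYP-D3(BJ)/def2-SVP as the reference, ωB97X-D/6-311+G(d,p)//B3LYP-D3(BJ)/def2-SVP gives a barrier, counted from the separated molecules, that is 2.6 kcal/mol higher, in electronic energy in the gas phase. For the remaining comparison, with B3LYP-D3(BJ)/def2-SVP as the reference, M06-2X/6-31G(d)//B3LYP-D3(BJ)/def2-SVP moves the barrier, counted from the separated molecules, by no more than 0.3 kcal/mol, in electronic energy in the gas phase: the two values count as about the same.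

The last question concerns the far end of the path, the product with its new ring.

The step has a reaction energy that comes to -90.5 kcal/mol between the minima at the two ends of the path, in electronic energy at ωB97M-V/def2-TZVP//B3LYP-D3(BJ)/def2-SVP in the gas phase.

It also has a reaction energy that comes to -86.5 kcal/mol between the minima at the two ends of the path, in electronic energy at B3LYP-D3(BJ)/def2-SVP in the gas phase.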